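`C/[C:7](N)=[N:3]/[CH:4](C)[N:1](C)C`

You have a methyl group and an amino group on C7, a methyl group and a dimethylamino group on C4, and N3 between the two carbons: `C/[C:7](N)=[N:3]/[CH:4](C)[N:1](C)C>>C[C:7](N)(/[N:3]=[CH:4]/C)[N:1](C)C`. The class of this step gathers steps that start from one molecule, drawn from a public data set and recomputed at one level, in each of which, as here, a carbon-nitrogen bond forms, a carbon-nitrogen bond breaks, a carbon-nitrogen single bond becomes a double bond and a carbon-nitrogen double bond becomes a single bond. Membership goes by the changing bonds and by which of them share an atom, not by what else the molecule bears; the largest member has 10 non-hydrogen atoms.

What is the reactant, then? It is an amidine: C7 carries a double bond to N3, and N3 carries a single bond to C4. C4 also bears one hydrogen, and N1 is the nitrogen of its dimethylamino group. Which bonds change? The new bond N1-C7 forms, joining the dimethylamino nitrogen to the amidine carbon, and C4-N1 breaks. C7-N3 drops to a single bond, and C4-N3 rises to a double bond. What do the reacting atoms form at the saddle point? N1, C7, N3 and C4 stand there in a ring of four atoms. And what is new in the product? You get an imine, its double bond running from N3 to C4, and C4 now bears only its hydrogen and its methyl group besides N3. C7 now has four single bonds, to its methyl group, its amino group, N3 and N1.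

The two barriers are taken from the minimum at the reactant end of the path; one level serves throughout, B3LYP-D3(BJ)/def2-SVP in the gas phase, for geometries and harmonic frequencies too; in this class one molecule passes through the saddle point. Zero-point energy is what a molecule's vibrations keep at absolute zero; a barrier takes in its change from starting point to saddle point. In electronic energy the barrier is 58.7 kcal/mol, with zero-point energy 57.0 kcal/mol: this step's correction comes to -1.7 kcal/mol. Counted over 99 of the class's steps, the correction has a median of -1.6 kcal/mol; the middle four fifths reach from -2.5 kcal/mol to -0.8 kcal/mol; the step told here lies inside that range. An estimate for a further step of the class: its electronic barrier with 1.6 kcal/mol taken off, give or take 0.9 kcal/mol; at least four counted steps in five bear that out. For this step the median correction gives 57.1 kcal/mol, the computed barrier 57.0 kcal/mol: a gap of 0.1 kcal/mol, inside the margin.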